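`CCC[C@@:8]1(CC)[CH2:3][C:1](=O)[O:6]1>>CCC[C:8](CC)=[CH2:3].O=[C:1]=[O:6]`

`CC[C@@:8]1(c2cc(F)cc(F)c2)[CH2:3][C:1](=O)[O:6]1>>CC[C:8](c1cc(F)cc(F)c1)=[CH2:3].O=[C:1]=[O:6]`

One class holds both reactions shown: taken from left to right as drawn, either one is a loss of carbon dioxide from a beta-lactone ([2+2] cycloreversion to an alkene).

The propyl member and the 3,5-difluorophenyl member share one framework: a single molecule on the left-hand side, two molecules on the right-hand side. Each left-hand side is a four-membered ring of three carbons and one oxygen, with a carbonyl group in the ring. Each right-hand side is an alkene and carbon dioxide. In both members the ring atoms carry the same labels: C1 is the carbonyl carbon, O6 the ring oxygen, C3 the ring methylene carbon, and C8 the ring carbon bonded to both O6 and C3. Two bonds are gone on the right-hand side, C3-C1 and C8-O6. C3-C8 rises to a double bond, which is the alkene, with C3 as a methylene end. O6-C1 rises to a double bond, which belongs to carbon dioxide. The one group that is changed stands directly on C8, an atom whose bonds change: a propyl group in the propyl member, a 3,5-difluorophenyl group in the 3,5-difluorophenyl member. On the left-hand side this group is attached to the ring carbon C8, next to O6 and C3. On the right-hand side it is attached to the alkene carbon C8, next to C3, and the carbon dioxide carries none of it. In the 3,5-difluorophenyl group, the two fluorine atoms stand meta to the ring carbon bonded to C8.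

Right-hand side less left-hand side, taken between the separate, relaxed molecules of the two sides: that is either member's reaction energy; two reaction energies within 1.0 kcal/mol of each other are too close to call; otherwise the more negative one is named as the lower; the four reaction energies are electronic energies, computed for the gas phase; reactants and products keep the structures optimised at B3LYP-D3(BJ)/def2-SVP, at whichever level their energy is computed.

For the reaction energy at B3LYP/def2-SVP the calculation returns -8.9 kcal/mol for the propyl member and -12.0 kcal/mol for the 3,5-difluorophenyl member; the two differ by 3.1 kcal/mol, with the 3,5-difluorophenyl member the lower.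

At B3LYP-D3(BJ)/def2-SVP, -5.3 kcal/mol is computed as the reaction energy of the propyl member, -7.7 kcal/mol as that of the 3,5-difluorophenyl member: the 3,5-difluorophenyl member is lower in reaction energy by 2.4 kcal/mol.

Subtracting the propyl member's reaction energy from the 3,5-difluorophenyl member's gives the energy of a formal exchange: the 3,5-difluorophenyl member's reaction forwards, the propyl member's backwards.

The propyl member's reaction energy shifts by +3.6 kcal/mol between B3LYP/def2-SVP and B3LYP-D3(BJ)/def2-SVP; the 3,5-difluorophenyl member's shifts by +4.3 kcal/mol; the difference was -3.1 kcal/mol and becomes -2.4 kcal/mol: a change of 0.7 kcal/mol.

From 106 reactions of this class 196 pairs were formed and counted: by size, reaction energies shift by 4.1 kcal/mol in the median and differences change by 0.2 kcal/mol; eight in ten differences change by no more than 0.6 kcal/mol; of 140 pairs with a lower member at B3LYP/def2-SVP, that member is still the lower at B3LYP-D3(BJ)/def2-SVP in 138, the other one in none, and the call is too close in 2; the pairs counted for the class include this pair.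

In the case of one more pair from this class, no correction is applied: the difference at B3LYP/def2-SVP is taken over at B3LYP-D3(BJ)/def2-SVP, and eight times out of ten that misses by 0.6 kcal/mol or less; the ranking is kept in 138 of 140 ranked pairs; single reaction energies are shifted at least twice as much, 4.1 kcal/mol against 0.2 kcal/mol in the median; agreement between the two settings is counted; the accuracy of either level is a separate matter.

The rule, applied to this pair, misses by 0.7 kcal/mol, outside the 0.6 kcal/mol allowed; the 3,5-difluorophenyl member stays the lower member, at B3LYP/def2-SVP and at B3LYP-D3(BJ)/def2-SVP.

How often such an estimate holds was counted on some computed cases of the class; for further cases it may hold less often.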